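Trust nothing that the drawing does not show, so start with the drawing: `C=[C:9](C)[N:1](C)/[CH:7]=[CH:2]\O>>C=[C:9](C)[CH:2](O)/[CH:7]=[N:1]/C`. On the left, N1 carries a methyl group, C7 and C9. C9 bears a methyl group and a methylene end. C7 and C2 each carry one hydrogen and share a double bond, and C2 also bears the hydroxyl group. On the right, C9 sits on C2, which keeps its hydroxyl group, while N1 keeps only its methyl group and C7. So C9-C2 forms and N1-C9 breaks, C7-C2 drops to a single bond and N1-C7 rises to a double bond. At the transition state the reacting atoms form a ring of four atoms.

The forecaster reasoned that a four-center shift of this doubly bonded carbon would be orbitally awkward, and it judged that this awkwardness would fix the height of the barrier. It reasoned that N1-C9 would be the weak bond. The forecaster argued that nitrogen would release C9 as its lone pair began the double bond to C7. The forecaster assumed that the hydroxyl oxygen would push electron density toward C2. C9 should then be loosely held, so N1-C9 should break ahead of the formation of C9-C2. The descent would then run in two stages, with C9 separating from N1 and then collapsing onto C2. The forecaster concluded that opposing pulls should put the transition state near the middle of the path.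

Now the calculation. Energies are given in electronic energy at B3LYP-D3(BJ)/def2-SVP in the gas phase, unless something else is named, and a barrier is counted from the minimum at the reactant end of the path. Throughout, by bond order is meant the Wiberg bond order in the IAO basis.

Where does the transition state lie? The transition state lies at 49% of the stretch of the path in which the bonds change. What do C9-C2 and N1-C9 look like there? At 49% of the stretch of the path in which the bonds change the electronic energy at B3LYP-D3(BJ)/def2-SVP in the gas phase is 64.4 kcal/mol above the minimum at the reactant end of the path, with C9-C2 at 1.87 Å (bond order 0.59), N1-C9 at 1.49 Å (0.88).

How high is the barrier? The calculation has a barrier in electronic energy above the minimum at the reactant end of the path at ωB97M-V/def2-TZVP//B3LYP-D3(BJ)/def2-SVP in the gas phase that comes to 64.9 kcal/mol. Along the path itself lies a barrier in electronic energy above the minimum at the reactant end of the path at B3LYP-D3(BJ)/def2-SVP in the gas phase that comes to 64.4 kcal/mol. The blind forecast of 40.0 kcal/mol for the barrier in electronic energy above the minimum at the reactant end of the path at B3LYP-D3(BJ)/def2-SVP in the gas phase lies 24.4 kcal/mol under the calculated value.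

Which of the two bonds has gone further at that geometry? C9-C2 is further along than N1-C9 at the transition state. And over the whole stretch? C9-C2 is half changed at 45% of the stretch of the path in which the bonds change, and N1-C9 is half changed at 78% of that stretch. As for the sequence, the blind forecast that N1-C9 would change before C9-C2 along the path does not hold: along the path N1-C9 lags behind C9-C2. On the position of the saddle point, the blind forecast that the transition state would be central holds: the two forming and breaking bonds have made 41% of their change in bond order at the transition state, on average: by that measure (under 40% early, over 60% late) it is central; where it lies on the way, in per cent of the stretch, is another measure.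

How much of N1-C9 is left further on, and has C9-C2 settled its length? At 100% of the stretch of the path in which the bonds change the electronic energy at B3LYP-D3(BJ)/def2-SVP in the gas phase is 41.7 kcal/mol above the minimum at the reactant end of the path, with C9-C2 at 1.55 Å (bond order 0.96), N1-C9 at 2.10 Å (0.12). The point at 100% of that stretch is not the path's end: its energy stands 40.7 kcal/mol above the minimum at the product end of the path. The calculation finds a 1.0 kcal/mol reaction energy in electronic energy between the minima at the two ends of the path at B3LYP-D3(BJ)/def2-SVP in the gas phase.

And the shape of the path? The blind forecast that the path would run in two stages holds: the path runs in two stages through a single transition state, with no minimum between them. On the same geometries ωB97M-V/def2-TZVP gives this step a reaction energy of -2.7 kcal/mol. Whether the step is uphill or downhill therefore depends on the level.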